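`CC(=O)[C:2]1=[C:3](C(C)(C)C)[O:10][C:8](=[O:7])[C:1]1=[O:5]>>CC(=O)[C:2]([C:3](C(C)(C)C)=[O:10])=[C:1]=[O:5].[C-:8]#[O+:7]`

`CC(C)(C)[C:3]1=[C:2](c2ccncc2)[C:1](=[O:5])[C:8](=[O:7])[O:10]1>>CC(C)(C)[C:3]([C:2](c1ccncc1)=[C:1]=[O:5])=[O:10].[C-:8]#[O+:7]`

As drawn, from left to right, either reaction is a loss of carbon monoxide from a furan-2,3-dione to an alpha-oxoketene.

Both the acetyl member and the 4-pyridyl member start from the same five-membered ring, which holds four carbons and one oxygen. Around that ring the atoms run C1, C2, C3, O10, C8 and back to C1. C1 carries the carbonyl oxygen O5, C8 carries the carbonyl oxygen O7, and the ring's carbon-carbon double bond joins C2 and C3. C3 bears a tert-butyl group in each member.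

The bond changes are common to the two reactions. O10-C8 and C8-C1 break, which opens the ring and sets C8 free with O7. C8-O7 rises to a triple bond in the carbon monoxide that departs. At the other end of the opened chain, O10-C3 rises to a double bond, C2-C3 drops to a single bond, and C1-C2 rises to a double bond.

One group differs. The acetyl member has an acetyl group on C2, joined through its carbonyl carbon, and the 4-pyridyl member has a pyridine ring on C2, joined through the ring carbon para to the nitrogen. C2 keeps its bonds to C1 and C3, and its neighbour C1 is an atom that loses a bond. No bond within the varied group appears among the changes.

Each reaction gives carbon monoxide and an open-chain ketene, in which C2 bears the varied group, the ketene unit C1-O5 and the tert-butyl ketone carbon C3.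

No structure is optimised anew in the solvent model: the geometries are the gas-phase ones; no lower barrier is named where the two lie within 1.0 kcal/mol; the zero of both barriers is the reactant at its lowest located minimum; the kind of energy and the level stay the same throughout: electronic energy, at B3LYP-D3(BJ)/def2-SVP.

The acetyl member comes to a barrier of 33.2 kcal/mol in the gas phase, the 4-pyridyl member to one of 34.0 kcal/mol: 0.8 kcal/mol apart, and so too close to call.

In a conductor-like polarizable continuum model of toluene the calculation gives 34.6 kcal/mol for the acetyl member and 36.1 kcal/mol for the 4-pyridyl member: the two lie 1.5 kcal/mol apart, and the acetyl member has the lower barrier.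

Set against the gas phase, the conductor-like model of toluene moves the acetyl member's barrier by +1.4 kcal/mol and the 4-pyridyl member's by +2.1 kcal/mol; the gap, the 4-pyridyl member's barrier less the acetyl member's, goes from +0.8 kcal/mol to +1.5 kcal/mol: a move of 0.7 kcal/mol.

Among 345 counted pairs that 238 reactions of the class form, a barrier's move has a median size of 1.6 kcal/mol, a gap's move one of 0.2 kcal/mol, and eight of ten gaps move by no more than 0.5 kcal/mol; among the 196 pairs with a called gap in the gas phase the order is the same in the conductor-like model of toluene for 185, the other way round for none and too close to call for 11; this pair is among those counted.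

If a further pair of this class is in question, the estimate of the gap in the conductor-like model of toluene is the gap in the gas phase, to within 0.5 kcal/mol in eight cases of ten; a single barrier is another matter: its median move, 1.6 kcal/mol, is at least twice the gap's, 0.2 kcal/mol; none of these numbers says how accurate the continuum model is.

Worked on this pair: a move of 0.7 kcal/mol, beyond the allowance of 0.5 kcal/mol; the order of the two is too close to call in the gas phase and called in the conductor-like model of toluene, with the acetyl member the lower.

How often such an estimate holds was counted on some computed cases of the class; for further cases it may hold less often.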